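What did the forecaster think on seeing `[H]/N=[CH:5]\[C@H:7](C)/[C:2](O)=[CH:4]\C` beside `[H]/N=C\[C@@H](C)/C(O)=C\C`? The forecaster reasoned that the two sides share one constitution. It reasoned that they differ only in which methyl-bearing carbon holds the imine carbon and in the descriptor at that stereocentre.

What must change between the drawn structures? In the reactant C5 is bonded to C7. In the product it is bonded to C4. So C7-C5 breaks and C5-C4 forms. The drawn double bond changes sides as well: C2-C4 drops to a single bond, and C7-C2 rises to a double bond. The reacting atoms C5, C7, C2 and C4 make a ring of four atoms at the saddle point. The labelled reaction is `[H]/N=[CH:5]\[C@H:7](C)/[C:2](O)=[CH:4]\C>>[H]/N=[CH:5]\[C@@H:4](C)/[C:2](O)=[CH:7]\C`.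

Where would the transition state stand between the two sides? The forecaster argued that two alike sides should give a symmetric saddle point. It expected the forming and the breaking bond to have the same length there, and it expected a central position. Both partial bonds should be stretched beyond a normal single bond, the forecaster thought, while remaining within bonding reach.

How high would the barrier be? The forecaster judged that a shift of carbon through a four-membered arrangement should be hard. It expected some relief from the substituents. The hydroxy group on C2 was thought to push electron density into the three-carbon unit, and the forecaster pictured the imine carbon as taking that density up. The methyl groups on C7 and C4 should steady whatever character builds up at the two termini, in the forecaster's view. It concluded that the barrier would nonetheless remain high.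

The saddle point and the energies are the RGD1 data set's: electronic energies at B3LYP-D3/TZVP in the gas phase, each side as the set optimised it. The set assigned the saddle point to this reaction with a trained classifier and reports no path followed from it at a DFT level. Bond orders (Wiberg, IAO basis) and IAO charges are ours, at B3LYP-D3(BJ)/def2-SVP on the set's geometries.

What does the saddle point look like? The calculation gives C5-C4 at 2.13 Å and C7-C5 at 2.10 Å at the transition state. The bond orders there show C5-C4 with a bond order of 0.33 and C7-C5 with a bond order of 0.35. The two bonds inside the three-carbon unit come out as C7-C2 with a bond order of 1.19 and C2-C4 with a bond order of 1.24.

How far has each bond changed? In shares of the change: C5-C4 stands at 32% of its change in bond order, and C7-C5 stands at 65% of its change in bond order. For the pair, on average the two forming and breaking bonds stand at 49% of their change in bond order.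

Where does the charge sit? The calculation puts C5 with a charge of 0.11 e, beside C7 with a charge of -0.27 e and C4 with a charge of -0.22 e.

What are the energies? The calculation gives a barrier above the reactant that comes to 70.8 kcal/mol. Between the two sides it gives a 0.0 kcal/mol reaction energy. For the back reaction it gives a reverse barrier of 70.8 kcal/mol above the product.

Now the verdicts. On the forming bond: the blind forecast of 2.15 Å for C5-C4 at the transition state came out 0.02 Å too long, which counts as a hit. On the breaking bond: the forecast of 2.15 Å for C7-C5 came out 0.05 Å too long, which counts as a hit. On the position: the blind forecast that the transition state would be central holds: this is a central transition state. On the height: the blind forecast of 38.0 kcal/mol for the barrier came out 32.8 kcal/mol too low.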